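`C/[N+:1](C(N)=O)=[C-:7]/O.[H][H]`

Student: When the hydrogen molecule adds to this carbon, what happens to each bond along the way, and how high is the climb?

Tutor: Begin with the bonds. Two bonds are made, C7-Ha forms and C7-Hb forms, and one bond is given up, Ha-Hb breaks. All of that happens at one carbon atom. Here is the whole reaction with its labels: `C/[N+:1](C(N)=O)=[C-:7]/O.[H][H]>>C[N:1](C(N)=O)[CH2:7]O`.

Look at the two partners as they are drawn. In `C/[N+:1](C(N)=O)=[C-:7]/O` the carbon C7 carries a formal negative charge and a hydroxyl group, and it is drawn with a double bond to N1, which carries a formal positive charge. N1 also holds a methyl group and the carbonyl carbon of an amide unit. The other partner is simply `[H][H]`. In the product `C[N:1](C(N)=O)[CH2:7]O` the carbon C7 holds both hydrogen atoms as well as the hydroxyl group, both formal charges are gone, and C7-N1 drops to a single bond. The three atoms C7, Ha and Hb are the ones that react, so the transition state contains a ring of three atoms.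

That leaves several things open, and the drawing alone settles none of them. Where on the path does the transition state lie? Have the two new bonds to C7 come equally far there? How far has the bond between the two hydrogen atoms gone by then? And how high is the barrier?

Two conventions are needed before we walk along the path. On the energies, barriers are counted from the complex of the two partners; unless something else is named they are given in electronic energy, in the gas phase, at B3LYP-D3(BJ)/def2-SVP. On the bonds, bond orders are Wiberg bond orders in the IAO basis.

Now stand near the reactant end and look at three things: how far each hydrogen atom is from C7, and what the hydrogen molecule itself looks like. The calculation finds that 3% into the stretch of the path in which the bonds change, the electronic energy at B3LYP-D3(BJ)/def2-SVP in the gas phase stands at 3.9 kcal/mol above the complex of the two partners; C7-Ha is 2.71 Å long (bond order 0.06), C7-Hb is 2.02 Å long (0.07), Ha-Hb is 0.77 Å long (0.92).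

Keep those three distances in mind and turn to the top of the path. As for its position, the transition state lies at 61% of the stretch of the path in which the bonds change. Look again at the same triangle of atoms, and compare for yourself the two distances to C7 and the distance between the hydrogen atoms. According to the calculation, 61% into the stretch of the path in which the bonds change, the electronic energy at B3LYP-D3(BJ)/def2-SVP in the gas phase stands at 26.9 kcal/mol above the complex of the two partners; C7-Ha is 1.97 Å long (bond order 0.49), C7-Hb is 1.16 Å long (0.73), Ha-Hb is 1.22 Å long (0.21).

Your question on the two new bonds can be put now. Which of them has come further at the top? The calculation shows that C7-Hb is further along than C7-Ha at the transition state. And the bond that is given up, set against the same new bond? Here at the transition state, C7-Ha is less advanced than Ha-Hb. As for the character of the saddle point as a whole, judged by how far the bond changes have come, the transition state is late.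

You may also ask whether the path pauses anywhere between the two ends. In the calculation the path has a single stage.

What remains is the height. For the geometries we have just followed, the calculation gives a 26.9 kcal/mol barrier in electronic energy above the complex of the two partners at B3LYP-D3(BJ)/def2-SVP in the gas phase. A second energy evaluation on the same geometries gives a 35.3 kcal/mol barrier in electronic energy above the complex of the two partners at ωB97M-V/def2-TZVP//B3LYP-D3(BJ)/def2-SVP in the gas phase.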